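What sits on the reacting atoms of `CC[C:1](CC(F)(F)F)([CH2:7]C)[S@:6](C)=[O:8]>>CC/[C:1](CC(F)(F)F)=[CH:7]\C.C[S:6][OH:8]`? As drawn, from left to right, this step is a sulfoxide syn elimination.

In the reactant, `CC[C:1]([CH2:7]C)(CC(F)(F)F)[S@:6](C)=[O:8]`, C1 carries an ethyl group, a trifluoroethyl group, the carbon C7 and the sulfur S6. S6 bears a methyl group and O8. C7 stands next to C1 and bears a methyl group and two hydrogens, of which one is H7.

Where does H7 go? It passes from C7 to O8: the H7-C7 bond breaks and the H7-O8 bond forms.

What becomes of C1? The C1-S6 bond breaks, which parts the sulfur from the carbon skeleton, and C7-C1 rises to a double bond, while S6-O8 drops to a single bond.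

What comes out? One product is the alkene `C/[CH:7]=[C:1](\CC)CC(F)(F)F`, drawn with the methyl group on C7 cis to the ethyl group on C1, and with the trifluoroethyl group on C1 as well. The other is `C[S:6][OH:8]`, in which S6 bears the methyl group and O8, and O8 bears the former H7.

As its zero a barrier has the reactant at its lowest located minimum; one level serves throughout, B3LYP-D3(BJ)/def2-SVP, and the energies are electronic; the structures are the gas-phase ones throughout, and a solvent model is laid on them in single-point calculations. This step's barrier is 22.3 kcal/mol in a conductor-like polarizable continuum model of acetonitrile and 21.8 kcal/mol in the SMD (solvation model based on density) continuum model of acetonitrile; the shift with the change of model is -0.5 kcal/mol. With 117 steps of this class counted, the median of the shifts is -0.7 kcal/mol, and -1.0 kcal/mol to -0.4 kcal/mol is the span of eight in ten; this step is not one of the counted; it lies within that span. As for a further step of this class, to get the barrier in the SMD model of acetonitrile, take 0.7 kcal/mol off the one in the conductor-like model of acetonitrile; the margin that goes with the estimate is 0.3 kcal/mol, the span's greatest distance from the median; what the margin covers is the shift's spread among the counted steps, not a model's error. For the step at hand, 22.3 kcal/mol less 0.7 kcal/mol gives 21.6 kcal/mol; the barrier computed in the SMD model of acetonitrile is 21.8 kcal/mol, and that leaves 0.2 kcal/mol, inside the margin; had nothing been taken off, 0.5 kcal/mol would lie between the two. On the same geometries the more reliable ωB97M-V/def2-TZVP puts this step's gas-phase barrier 11.2 kcal/mol higher than B3LYP-D3(BJ)/def2-SVP does.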